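In `CC[C@H:4]1[CH:6]=[C:7](C(F)(F)F)[O:1]1>>CC/[CH:4]=[CH:6]/[C:7](C(F)(F)F)=[O:1]`, the saturated ring carbon C4 carries an ethyl group and one hydrogen, and it is a stereogenic centre as drawn. The trifluoromethyl group stands on C7, a ring carbon that bears no hydrogen, and C6, which lies between C4 and C7, bears one hydrogen. The reactant is a ring of four atoms, O1, C4, C6 and C7, with the oxygen bonded to both C4 and C7 and one carbon-carbon double bond, C7-C6, inside the ring. O1-C4 joins the oxygen to the saturated carbon, and O1-C7 joins it to a carbon of the double bond.

In the step drawn, O1-C4 breaks and the ring opens. C7-C6 drops to a single bond, C6-C4 rises to a double bond, and O1-C7 rises to a double bond. The product is an open chain: a ketone with its carbonyl group at C7, and a new double bond between C4 and C6, drawn in the (E) form, with C4 no longer stereogenic.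

54 reactions that we have computed ourselves make up a card (the numbers of one class's reactions, counted together) of this reaction's class: each is, as drawn, a four-electron ring opening of a 2H-oxete; these reactions all start from a 2H-oxete with a group at position 2, the saturated carbon, a 3-methyl or 4-methyl-2H-oxete with a group at position 2, a 2-methyl-2H-oxete with a group at position 3 or 4, or a 2H-oxete with a trifluoromethyl group at position 4 and a group at position 2; where a reaction has more than one path, the card counts the one that forms the new stereogenic double bond in the (E) form. A barrier counts from the minimum at the reactant end of the path; all energies are electronic, at ωB97M-V/def2-TZVP//B3LYP-D3(BJ)/def2-SVP in the gas phase. The card's median barrier is 21.2 kcal/mol, and eight of ten of its barriers lie between 15.2 kcal/mol and 27.5 kcal/mol. As an estimate for a member left out, the median of the others has a mean absolute error of 3.9 kcal/mol; for 31% of the members it lies within two kcal/mol. For this reaction, left out of the count, the card says 21.1 kcal/mol. For this reaction the calculation gives a barrier of 25.1 kcal/mol. Of the card's barriers eight in ten fill a range, and this one lies inside it. Estimate and calculation lie 4.0 kcal/mol apart, the estimate too low; on the mean the card errs by 3.9 kcal/mol, so this miss is about as large. At the saddle point, O1-C4 spans 1.96 Å to 2.01 Å over the card's middle eight tenths, is estimated at 1.98 Å and calculated at 2.01 Å.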